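Read as drawn, the reactant `C[C:2]1=[C:9](C)[C@@H:5](Cl)[C:7]1=O` bears a methyl group on each alkene carbon, C2 and C9, a chlorine and a hydrogen on the saturated carbon C5, and a doubly bonded oxygen on C7. The product is `C[C:2](/[C:9](C)=[CH:5]/Cl)=[C:7]=O`. As drawn, from left to right, this step is an electrocyclic ring opening of a cyclobutenone to a vinylketene.

The drawn reactant has a ring of four carbon atoms, joined in the sequence C2, C9, C5, C7 and back to C2. Its carbon-carbon double bond lies between C2 and C9. Its carbonyl group is at C7, which is bonded to C2 on one side and to C5 on the other. C5 is the one ring atom that carries chlorine, it stands between C9 and the carbonyl carbon, and it is the one stereocentre drawn in the reactant.

Four bonds change between the two structures. C7-C5 breaks, and that is the one ring bond lost. No new connection between atoms appears, so the ring opens to a chain. C7-C2 rises to a double bond, which gives the ketene unit of the product, with C2, C7 and the oxygen in a row. C9-C5 rises to a double bond. C2-C9 drops to a single bond.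

The substituents stay on their atoms: no methyl group, chlorine, hydrogen or oxygen changes its carbon. In the product, C2 bears its methyl group and is the ketene carbon joined to the vinyl part. C7 bears the oxygen and nothing else beside C2. C9 bears its methyl group and links the ketene unit to the new alkene. C5 is now the alkene end, with its chlorine and its hydrogen, and it is no longer a stereocentre. The product is drawn with chlorine and C2 trans across the C9-C5 double bond.

The calculation followed a path from the saddle point down to both of these structures, and the question is how far along that path the saddle point lies.

How far a bond has come means the share that it has made of its change in Wiberg bond order between the path's two ends; energies are electronic, at B3LYP-D3(BJ)/def2-SVP, in the gas phase, counted from the minimum at the reactant end of the path. The barrier comes to 25.4 kcal/mol, the reaction energy to +5.8 kcal/mol. At the saddle point C7-C5 measures 2.13 Å (bond order 0.39). At the saddle point the breaking bond has come 60% of its way; its class, 632 steps computed alike, has a median of 59%, with eight of ten from 56% to 63%: this step lies inside that span. Halved at the median of their reaction energies, -1.5 kcal/mol, these steps show a median of 58% at the saddle points of the half with the lower reaction energies and of 60% in the other half: in this class the bonds have come less far at the saddle points of the steps with the lower reaction energies; this step is of the half with the higher reaction energies. Three classes, computed alike and ordered by their median reaction energies, each with that median and, behind it, the median of how far the bonds have come at its saddle points: a retro-Diels-Alder loss of dinitrogen from the bicyclic adduct of an azine and an alkene, 196 steps: -35.2 kcal/mol, 39%; a [2+2] cycloaddition of two ketenes to a cyclobutane-1,3-dione, 68 steps: -27.8 kcal/mol, 39%; this step's class, 632 steps: -1.5 kcal/mol, 59%. On a next step of this step's class allow for 4 points to either side of the class's median: eight of ten or more of its steps lie within that; less far the lower that next step's reaction energy.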